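As drawn, `C[C:3](=[O:1])[CH:5]=[C:7]=[O:6]` carries a methyl group on C3, the carbon of the acetyl carbonyl whose oxygen is O1. C3 is joined to C5, which bears one hydrogen, and C5 is joined to the ketene carbon C7 with its terminal oxygen O6. The partner `CC[C:4]#[CH:8]` is an alkyne with an ethyl group on C4 and a hydrogen on C8. The product `CC[c:4]1[o:1][c:3](C)[cH:5][c:7](=[O:6])[cH:8]1` is a six-membered ring in which O6 stays outside as a carbonyl oxygen. Two bonds must form to close it, O1-C4 and C7-C8. In the drawings, O1-C3 and C5-C7 drop to single bonds, C4-C8 drops to a double bond and C3-C5 rises to a double bond.

The forecaster reasoned that C7 between its two cumulated double bonds should be the site most open to attack. It reasoned that the ethyl group on C4 would support positive character there, so that C8 would be the attacking end of the alkyne. The carbon-carbon bond was therefore expected to change before the oxygen-carbon bond, with the carbonyl oxygen thought to be a poor partner whose closure would come only beyond the saddle point. The forecaster concluded that the path would run in two stages through a single transition state. It expected the transition state to be central on the path. For the barrier, the forecaster argued that bending the alkyne and the ketene would cost energy, while the character of C7 and the stability of the forming ring should keep the climb accessible.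

Two conventions are needed for following the path: unless something else is named, an energy here is an electronic energy at B3LYP-D3(BJ)/def2-SVP in the gas phase, and a barrier is counted from the complex of the two partners, and by bond order is meant the Wiberg bond order in the IAO basis, by charge the IAO charge. The place to start is the reactant end, where the two pairs of atoms that will be joined can be inspected side by side: 1% into the stretch of the path in which the bonds change, the electronic energy at B3LYP-D3(BJ)/def2-SVP in the gas phase stands at 11.8 kcal/mol above the complex of the two partners; O1-C4 is 2.51 Å long (bond order 0.03), C7-C8 is 2.47 Å long (0.08).

The next matter is where the top of the profile lies. In the calculation, the transition state lies at 31% of the stretch of the path in which the bonds change. On the location of the saddle point, the blind forecast that the transition state would be central does not hold: judged by how far the bond changes have come, the transition state is early. The top corresponds to a barrier in electronic energy above the complex of the two partners at B3LYP-D3(BJ)/def2-SVP in the gas phase that comes to 17.8 kcal/mol. A single-point evaluation on the same geometries yields a barrier in electronic energy above the complex of the two partners at ωB97M-V/def2-TZVP//B3LYP-D3(BJ)/def2-SVP in the gas phase that comes to 24.1 kcal/mol. As to the height, the blind forecast of 24.0 kcal/mol for the barrier in electronic energy above the complex of the two partners at B3LYP-D3(BJ)/def2-SVP in the gas phase was 6.2 kcal/mol too high.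

What remains is the relation between the two new bonds. The blind forecast that C7-C8 would change before O1-C4 along the path holds: along the path C7-C8 changes before O1-C4. With regard to the shape of the profile, the forecast that the path would run in two stages does not hold: along the path the bonds change in one stage.

Finally, the product end of the stretch is worth a look, again at the two ring-closing contacts and the energy: 74% into the stretch of the path in which the bonds change, the electronic energy at B3LYP-D3(BJ)/def2-SVP in the gas phase stands at 10.7 kcal/mol below the complex of the two partners; O1-C4 is 1.84 Å long (bond order 0.70), C7-C8 is 1.56 Å long (0.94).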